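Note for later: two bonds to make and two double bonds to take down to single, all readable by atom label from this line: `C=[C:1]=[O:7].O=[C:4]=[CH:9]Cl>>C=[C:1]1[O:7][C:4](=O)[C@H:9]1Cl`.

The step drawn here, read from left to right, is a [2+2] cycloaddition of two ketenes to a 4-alkylidene beta-lactone (the diketene type).

Left molecule: the parent ketene, `C=[C:1]=[O:7]`, a chain of three heavy atoms. An unlabelled methylene carbon carries the two hydrogens, C1 is the central carbon, and O7 is the terminal oxygen. C1 has a double bond on each side and bears nothing else.

Right molecule: `O=[C:4]=[CH:9]Cl`, also a ketene, this one with a chlorine on it. Its chain runs from an unlabelled oxygen through the central carbon C4 to C9. C4 has a double bond on each side and bears nothing else, while C9 carries one hydrogen and the chlorine. No formal charge appears on any of the three structures.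

Now the changes, by label. C9-C1 forms: this new carbon-carbon bond joins the chlorine-bearing carbon of one molecule to the central carbon of the other. C4-O7 forms: this new carbon-oxygen bond joins the central carbon of the chlorinated ketene to the oxygen of the parent ketene. C9-C4 drops to a single bond. C1-O7 drops to a single bond. The double bond from C1 to the methylene carbon and the double bond from C4 to its unlabelled oxygen both stay as drawn.

New in `C=[C:1]1[O:7][C:4](=O)[C@H:9]1Cl` is a four-membered ring of C1, O7, C4 and C9, with O7 as its only ring oxygen. C1 now bears the exocyclic methylene, C4 bears the carbonyl oxygen, and C9 is a stereocentre as drawn, with its hydrogen and chlorine.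

In this class two molecules meet at the saddle point; level, geometries and harmonic frequencies: B3LYP-D3(BJ)/def2-SVP; ideal gases, 298.15 K, 1 atm each; barriers count from the separated molecules.

A Gibbs free energy of activation adds to the electronic barrier the changes in zero-point energy, thermal enthalpy and, times minus the temperature, entropy.

In electronic energy 17.5 kcal/mol, in free energy 30.5 kcal/mol: this reaction's correction comes to +13.0 kcal/mol.

By itself the entropy term is +12.2 kcal/mol: two molecules that moved freely are one unit at the saddle point, and that motion is now vibration.

272 reactions of the class are counted: their median correction is +14.0 kcal/mol, and four of five run from +13.1 kcal/mol to +14.9 kcal/mol; here it lies under that range.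

For a further reaction of the class: its electronic barrier plus 14.0 kcal/mol, margin 0.9 kcal/mol: enough in at least four of five counted reactions.

Here: 31.5 kcal/mol by the sum, 30.5 kcal/mol by the calculation: 1.0 kcal/mol apart, outside the margin.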